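`COC(=O)[C:3]1=[C:9](Oc2ccccc2)[CH2:7][O:8][C:6](=O)[CH2:4]1`

C4-C6 and C7-O8 are the two bonds that have to break in `COC(=O)[C:3]1=[C:9](Oc2ccccc2)[CH2:7][O:8][C:6](=O)[CH2:4]1>>COC(=O)[C:3]([C:9](Oc1ccccc1)=[CH2:7])=[CH2:4].O=[C:6]=[O:8]`.

The step drawn here, read from left to right, is a retro-hetero-Diels-Alder loss of carbon dioxide from a 3,6-dihydro-2-pyranone to a diene.

What is the reactant? It is a six-membered ring, and its atoms run C3, C9, C7, O8, C6, C4 and back to C3. The one carbon-carbon double bond of the ring joins C3 and C9. O8 is the ring oxygen, bonded to C7 on one side and to the carbonyl carbon C6 on the other, which places an ester link inside the ring.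

What do the reacting atoms bear? C3 bears a methyl ester group, and C9 bears a phenoxy group through its oxygen. C4 and C7 are methylene carbons, each with two hydrogens. C6 bears its carbonyl oxygen.

Is any bond made between atoms that stand apart in the reactant? The drawing has none: every other change lies in a bond already there. O8-C6 rises to a double bond. C4-C3 rises to a double bond, C9-C7 rises to a double bond, and C3-C9 drops to a single bond.

What is new in the products? The ring is open and has given two molecules. C6 now bears two double bonds to oxygen, as the carbon of carbon dioxide. C4 and C7 are the methylene ends of the diene, and a single bond links its two inner carbons.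

One level throughout, B3LYP-D3(BJ)/def2-SVP, gas phase, geometries and harmonic frequencies included; in this class one molecule passes through the saddle point; each barrier is taken from the reactant at its lowest located minimum.

At absolute zero the vibrations still hold energy, the zero-point energy; its change up to the saddle point corrects the electronic barrier.

The electronic barrier of this step, 43.0 kcal/mol, becomes 40.6 kcal/mol with zero-point energy: the correction amounts to -2.4 kcal/mol.

-2.5 kcal/mol is the median correction over 491 of the class's steps, and -2.8 kcal/mol to -2.1 kcal/mol holds four in five of them; the step told here lies inside that range.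

An estimate for a further step of the class: its electronic barrier with 2.5 kcal/mol taken off, give or take 0.4 kcal/mol; at least four counted steps in five bear that out.

The rule's answer for this step is 40.5 kcal/mol, the calculated barrier 40.6 kcal/mol; they part by 0.1 kcal/mol: inside the margin.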